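Which bonds have to be made and broken as you read `CC(C)C[C:3]1([Se@:4](C)=[O:7])CC[CH2:9]1>>CC(C)C[C:3]1=[CH:9]CC1.C[Se:4][OH:7]`? The step drawn here, read from left to right, is a selenoxide syn elimination. You have one bond to make, H9-O7, and two to break, H9-C9 and C3-Se4. What are you looking at on the left? The reactant is built on a four-membered carbon ring. C3, one ring atom, carries an isobutyl group and Se4, and Se4 bears a methyl group and O7, drawn with a double bond to selenium. Where is H9? It stands on C9, the ring neighbour of C3, and C9 carries a second hydrogen as well. H9 passes from C9 to O7, and Se4 leaves C3. What do you get on the right? C9-C3 rises to a double bond, which gives a cyclobutene with the isobutyl group on C3 and a single hydrogen on C9. In the other product, Se4 holds the methyl group and a hydroxyl group made of O7 and the former H9, with a single bond from selenium to oxygen. Every barrier is taken from the reactant at its lowest located minimum; the structures are the gas-phase ones throughout, and a solvent model is laid on them in single-point calculations; the barriers told here are electronic energies, all at B3LYP-D3(BJ)/def2-SVP. This step has a barrier of 22.7 kcal/mol in a conductor-like polarizable continuum model of acetonitrile and one of 22.3 kcal/mol in the SMD (solvation model based on density) continuum model of acetonitrile: a change of -0.4 kcal/mol. Among the steps counted for the class, 148 in all, the median of the shifts is -0.4 kcal/mol, and -0.7 kcal/mol to -0.1 kcal/mol is the span of eight in ten; this step is one of the counted; it lies within that span. When a further step of the class is taken up, the barrier in the SMD model of acetonitrile is estimated as the one in the conductor-like model of acetonitrile less 0.4 kcal/mol, plus or minus 0.3 kcal/mol, the span's greatest distance from the median; no error of a continuum model is in that margin, only the spread of the shift; the margin of this class is larger than half of its median shift (0.3 kcal/mol against 0.4 kcal/mol): in eight of ten counted steps the barrier shifts the same way, by -0.7 kcal/mol at one end and -0.1 kcal/mol at the other, so the class gives the direction and not the size. For the step at hand, 22.7 kcal/mol less 0.4 kcal/mol gives 22.3 kcal/mol, the very value computed in the SMD model of acetonitrile, to the tenth; the barrier in the conductor-like model of acetonitrile, left as it is, lies 0.4 kcal/mol from the value computed in the SMD model of acetonitrile. On the same geometries the more reliable ωB97M-V/def2-TZVP puts this step's gas-phase barrier 9.5 kcal/mol higher than B3LYP-D3(BJ)/def2-SVP does.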